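`C[C:2]1=[C:5](c2ncco2)[C:1](=[O:8])[C:3](=[O:6])[O:4]1`

A methyl group on C2 and an oxazole ring on C5 stand at the two ends of the carbon-carbon double bond in the reactant of `C[C:2]1=[C:5](c2ncco2)[C:1](=[O:8])[C:3](=[O:6])[O:4]1>>C[C:2]([C:5](c1ncco1)=[C:1]=[O:8])=[O:4].[C-:3]#[O+:6]`. The step drawn here, read from left to right, is a loss of carbon monoxide from a furan-2,3-dione to an alpha-oxoketene. The reactant `C[C:2]1=[C:5](c2ncco2)[C:1](=[O:8])[C:3](=[O:6])[O:4]1` holds a five-membered ring of four carbons and one oxygen, with O4, C2, C5, C1 and C3 in that sequence around it. C1 lies between C5 and C3 and bears the ketone oxygen O8. C3 bears the carbonyl oxygen O6 and is joined to the ring oxygen O4, and the two carbonyl carbons C1 and C3 are bonded to each other. The oxazole ring is attached to C5 through its carbon between nitrogen and oxygen and carries no further group. The methyl group is the only substituent on C2 beyond the ring atoms O4 and C5. Two bonds break, O4-C3 and C3-C1, and these are the two bonds that hold C3 in the ring. C3 and O6 make up the carbon monoxide `[C-:3]#[O+:6]`, where C3-O6, a double bond in the reactant, is drawn as a triple bond with a formal negative charge on C3 and a formal positive charge on O6. In the open chain of `C[C:2](=[O:4])[C:5](=[C:1]=[O:8])c1ncco1`, O4-C2 rises to a double bond and C2 bears a ketone oxygen beside its methyl group. C5-C2 drops to a single bond. C1-C5 rises to a double bond, and C1, now bonded to only two atoms, is the central carbon of the ketene, doubly bonded to both C5 and O8. Counted from the reactant at its lowest located minimum; in this class one molecule passes through the saddle point; all at B3LYP-D3(BJ)/def2-SVP in the gas phase, the geometries and harmonic frequencies too. Zero-point energy is what a molecule's vibrations keep at absolute zero; a barrier takes in its change from starting point to saddle point. The barrier goes from 31.9 kcal/mol in electronic energy to 28.9 kcal/mol with zero-point energy: by -3.0 kcal/mol. In the 313 reactions counted for this class the median correction is -2.8 kcal/mol, four in five from -3.0 kcal/mol to -2.5 kcal/mol. Among these reactions a correction of -2.8 kcal/mol brought the electronic barrier to the one with zero-point energy, within a margin of 0.3 kcal/mol, in at least four cases in five. What the median correction gives here, 29.1 kcal/mol, misses the computed 28.9 kcal/mol by 0.2 kcal/mol: inside the margin.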